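I start with the bonds in `COc1ccc(/[CH:1]=[CH:2]/[CH2:5][O:3][CH:6]=[CH2:7])cc1>>COc1ccc([C@@H:1]([CH2:7][CH:6]=[O:3])[CH:2]=[CH2:5])cc1`: C7-C1 has to form and O3-C5 has to break. That is my commitment, and I read the rest off the two sides. C6-O3 rises to a double bond and gives the aldehyde group. C5-C2 rises to a double bond and gives the terminal alkene. C7-C6 drops to a single bond. C2-C1 drops to a single bond. The methoxyphenyl group stands on C1 on both sides. At the saddle point the reacting atoms C1, C2, C5, O3, C6 and C7 form a ring of six atoms, and its shape is a boat.

The step drawn here, read from left to right, is a Claisen-type [3,3]-sigmatropic rearrangement of an allyl vinyl or allyl aryl ether, sulfide or amine.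

I have the step, and now I turn to the energy. The saddle point and the minima on both sides were optimised at B3LYP-D3(BJ)/def2-SVP. Every other level here is a single point on those geometries. Two things are open. How high is the barrier at each level? How far does each level differ from the geometry's own?

Here the level is B3LYP-D3(BJ)/def2-SVP in the gas phase, energies are told in electronic energy and a barrier is measured from the reactant at its lowest located minimum, save where something else is named.

I begin with the geometry's own level. The calculation has a barrier of 30.7 kcal/mol in electronic energy above the reactant at its lowest located minimum at B3LYP-D3(BJ)/def2-SVP in the gas phase. For the two ends of the step I note a reaction energy of -10.0 kcal/mol in electronic energy between the reactant and the product, each at its lowest located minimum at B3LYP-D3(BJ)/def2-SVP in the gas phase.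

Next I keep these geometries and change the basis set. What barrier comes from that level? I get a barrier of 28.2 kcal/mol in electronic energy above the reactant at its lowest located minimum at B3LYP-D3(BJ)/def2-TZVP//B3LYP-D3(BJ)/def2-SVP in the gas phase. For the two ends I write down a reaction energy of -10.7 kcal/mol in electronic energy between the reactant and the product, each at its lowest located minimum at B3LYP-D3(BJ)/def2-TZVP//B3LYP-D3(BJ)/def2-SVP in the gas phase. With B3LYP-D3(BJ)/def2-SVP as the reference, B3LYP-D3(BJ)/def2-TZVP//B3LYP-D3(BJ)/def2-SVP gives a barrier, counted from the reactant at its lowest located minimum, that is 2.5 kcal/mol lower, in electronic energy in the gas phase.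

Now I return to the basis set of the geometry's level and change the functional. What barrier comes from this level? I get a barrier of 34.9 kcal/mol in electronic energy above the reactant at its lowest located minimum at PBE0-D3(BJ)/def2-SVP//B3LYP-D3(BJ)/def2-SVP in the gas phase. For the two ends I write down a reaction energy of -11.0 kcal/mol in electronic energy between the reactant and the product, each at its lowest located minimum at PBE0-D3(BJ)/def2-SVP//B3LYP-D3(BJ)/def2-SVP in the gas phase. With B3LYP-D3(BJ)/def2-SVP as the reference, PBE0-D3(BJ)/def2-SVP//B3LYP-D3(BJ)/def2-SVP gives a barrier, counted from the reactant at its lowest located minimum, that is 4.2 kcal/mol higher, in electronic energy in the gas phase.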